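`C[CH2:1][N:3](N)[CH2:4][O:7]N`

Question: what does replacing the methyl group on N3 by an amino group do to the barrier of this fragmentation, and what differs at the two transition states?

Read the structures as drawn. The amino member is `C[CH2:1][N:3](N)[CH2:4][O:7]N`, the methyl member `C[N:3]([CH2:4][O:7]N)[CH2:1]C`. In both, N3 carries the ethyl group through C1 and the methylene carbon C4, and C4 is bonded to O7, which bears an amino group of its own. The products are `C[CH2:1][O:7]N` in both cases, beside `[CH2:4]=[N:3]N` for the amino member and `[CH2:4]=[N:3]C` for the methyl member. Between reactant and products C1-O7 forms, C1-N3 breaks, C4-O7 breaks, and C4-N3 rises to a double bond. The reacting atoms form a ring of four atoms at the transition state. The varied group sits directly on N3, an atom that gives up one bond and takes part in the new double bond.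

From the structures alone, the forecaster reasoned that a methyl group would do little for the developing carbon-nitrogen double bond. The amino group, it reasoned, has a lone pair next to that of N3, and the repulsion between the two should make the reactant more willing to let C1 go. The forecaster expected the same lone pair to delocalise into the forming double bond at the transition state and in the product. Inductive withdrawal by the amino group was thought to work against this, but the forecaster expected the other two effects to prevail. It therefore expected the amino member to have the lower barrier, and it expected the gap to be no huge one.

For the energies, the level is B3LYP-D3/TZVP in the gas phase and the energies are given in electronic energy, unless something else is named; a barrier is counted from the reactant as the data set optimised it on its own. The energies are the RGD1 data set's own, at B3LYP-D3/TZVP; the set assigned each saddle point to its reaction with a trained classifier and reports no path followed from any of them at a DFT level; bond orders and charges are ours, at B3LYP-D3(BJ)/def2-SVP on the data set's geometries. As to which member it is, the blind forecast that the amino member would have the lower barrier holds: the barrier in electronic energy at B3LYP-D3/TZVP in the gas phase (above the reactant as the data set optimised it on its own) for the methyl member, 82.4 kcal/mol, is higher than that for the amino member, 79.0 kcal/mol. On the size of the difference: the blind forecast of 3.0 kcal/mol for the gap by which the amino member would lie below the other, both barriers taken in electronic energy at B3LYP-D3/TZVP in the gas phase (above the reactant as the data set optimised it on its own), came out 0.4 kcal/mol too small, which counts as a hit. Put from one member to the other, the barrier in electronic energy at B3LYP-D3/TZVP in the gas phase (above the reactant as the data set optimised it on its own) of the amino member lies 3.4 kcal/mol below that of the methyl member.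

Now the two saddle points, bond by bond. For what comes next, by bond order is meant the Wiberg bond order in the IAO basis, by charge the IAO charge, at B3LYP-D3(BJ)/def2-SVP on the data set's geometries. The varied group stands on N3. The bond to ask about next is C1-N3, where the optimised structures show that C1-N3 at the transition state of the amino member, 2.40 Å, is longer than that bond at the transition state of the methyl member, 2.32 Å. On N3 itself, the charge on N3 at the transition state of the amino member, -0.31 e, is more positive than that at the transition state of the methyl member, -0.38 e. Within each member the ethyl carbon has two partners: at the transition state of the amino member, C1-O7 is less advanced than C1-N3, and at the transition state of the methyl member, C1-O7 is less advanced than C1-N3. For the amino member the calculation adds that C1-N3 is further along than C4-O7 at the transition state of the amino member. Then comes what the change leaves alone: the two members are about the same in the C1-O7 distance, the charge on C1, the charge on C4 and the charge on O7, all at the transition state. In position, the transition state is central in both members. For the two product sides, the reaction energy in electronic energy at B3LYP-D3/TZVP in the gas phase (between the molecules of the two sides, each as the data set optimised it on its own) for the methyl member, 19.0 kcal/mol, is higher than that for the amino member, 12.2 kcal/mol. The remaining bond is the one between the methylene carbon and the oxygen, and here C4-O7 at the transition state of the methyl member, 1.73 Å, is longer than that bond at the transition state of the amino member, 1.65 Å.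

Which distance at the transition state goes with the barrier in this pair?

In this pair the lower barrier in electronic energy at B3LYP-D3/TZVP in the gas phase goes with the shorter C4-O7 distance at the transition state.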